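`c1ccc([N+:3](=[CH2:5])[O-:1])cc1.N#C/[CH:8]=[CH:6]/C#N>>N#C[C@@H:8]1[CH2:5][N:3](c2ccccc2)[O:1][C@H:6]1C#N`

`CC[N+:3](=[CH2:5])[O-:1].N#C/[CH:8]=[CH:6]/C#N>>CC[N:3]1[CH2:5][C@@H:8](C#N)[C@H:6](C#N)[O:1]1`

Taken from left to right as drawn, each of the two reactions is a 1,3-dipolar cycloaddition of a nitrone to an alkene.

The phenyl member and the ethyl member share their alkene: on the left-hand side of each stands the same molecule, with a double bond between C6 and C8 and a cyano group on each of these two carbons. Each left-hand side also holds a nitrone built on the same three atoms: the methylene carbon C5 doubly bonded to N3, and O1 singly bonded to N3, with a formal positive charge on N3 and a formal negative charge on O1. The right-hand side of each reaction is one molecule, a ring of five atoms running N3, C5, C8, C6, O1 and back to N3. Two bonds form between the two molecules of the left-hand side: C5-C8 and O1-C6. C5-N3 drops to a single bond, and so does C8-C6. The two formal charges are gone from the right-hand side. The one group that is changed stands on N3: the phenyl member has a phenyl ring there, joined through a ring carbon, and the ethyl member has an ethyl group, joined through its methylene carbon. On the left-hand side this group sits on the nitrone nitrogen, an atom whose bond to C5 changes. On the right-hand side it sits on the same atom, now the ring nitrogen, next to C5 and O1, each of which carries a new bond.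

Gas phase and electronic energy are common to the four reaction energies; the structures of reactants and products were optimised once, at B3LYP-D3(BJ)/def2-SVP, and both levels use them; both reaction energies are defined alike: the difference between the separate, relaxed molecules of the two sides, with the left-hand side subtracted; reaction energies are ranked with their signs, the more negative being the lower, and not ranked at 1.0 kcal/mol or less apart.

At B3LYP-D3(BJ)/def2-SVP, -29.5 kcal/mol is computed as the reaction energy of the phenyl member, -25.7 kcal/mol as that of the ethyl member; the phenyl member's reaction energy is the lower of the two, by 3.8 kcal/mol.

For the reaction energy at B3LYP-D3(BJ)/def2-TZVP the calculation returns -22.9 kcal/mol for the phenyl member and -19.5 kcal/mol for the ethyl member, so that the phenyl member lies 3.4 kcal/mol lower.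

The difference, the ethyl member's reaction energy less the phenyl member's, is itself a reaction energy: that of a formal exchange, the ethyl member's reaction run forwards and the phenyl member's run backwards.

From B3LYP-D3(BJ)/def2-SVP to B3LYP-D3(BJ)/def2-TZVP, +6.6 kcal/mol is the shift of the phenyl member's reaction energy and +6.2 kcal/mol that of the ethyl member's; the difference reads +3.8 kcal/mol at B3LYP-D3(BJ)/def2-SVP and +3.4 kcal/mol at B3LYP-D3(BJ)/def2-TZVP and so changes by 0.4 kcal/mol.

From 654 reactions of this class 542 pairs were formed and counted: the median sizes are 7.4 kcal/mol for the shift of a reaction energy and 0.6 kcal/mol for the change of a difference; in eight pairs out of ten the change stays at 1.2 kcal/mol or less; 389 pairs can be ranked at B3LYP-D3(BJ)/def2-SVP, and at B3LYP-D3(BJ)/def2-TZVP the ranking is unchanged in 358, reversed in none and lost, as too close, in 31; this pair was itself counted for the class.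

For a pair of the class that was not counted, take the difference at B3LYP-D3(BJ)/def2-TZVP to be its value at B3LYP-D3(BJ)/def2-SVP: within 1.2 kcal/mol of that value eight times out of ten; the ranking is kept in 358 of 389 ranked pairs; single reaction energies are shifted at least twice as much, 7.4 kcal/mol against 0.6 kcal/mol in the median; the counts compare one setting with the other and give no verdict on either level.

This pair's own difference changes by 0.4 kcal/mol between the two settings, within the rule's 1.2 kcal/mol; at B3LYP-D3(BJ)/def2-SVP as at B3LYP-D3(BJ)/def2-TZVP, the lower reaction energy belongs to the phenyl member.

How often such an estimate holds was counted on some computed cases of the class; for further cases it may hold less often.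

The reaction energies are better taken from ωB97M-V/def2-TZVP, which on the same geometries gives -34.5 kcal/mol for the phenyl member and -31.6 kcal/mol for the ethyl member.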